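`Fc1cccc([C:4]#[N+:7][O-:5])c1.CCO[C:3]#[CH:2]>>CCO[c:3]1[c:4](-c2cccc(F)c2)[n:7][o:5][cH:2]1`

`Fc1cccc([C:4]#[N+:7][O-:5])c1.FC(F)(F)[C:3]#[CH:2]>>Fc1cccc(-[c:4]2[n:7][o:5][cH:2][c:3]2C(F)(F)F)c1`

One class holds both reactions shown: taken from left to right as drawn, either one is a 1,3-dipolar cycloaddition of a nitrile oxide to an alkyne.

Same in both: the left-hand side holds one nitrile oxide, the chain C4, N7, O5, with a benzene ring on C4 that carries fluorine meta to C4. N7 is drawn with a positive formal charge, O5 with a negative one. The second molecule on the left, in the ethoxy member and in the trifluoromethyl member alike, is a terminal alkyne: C3 triple-bonded to C2, hydrogen on C2. The right-hand side of each reaction is a single molecule built on a ring of five atoms, C2, C3, C4, N7 and O5, drawn with no formal charges.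

Two bonds form, the same two in both members: C4-C3 and O5-C2. No bond breaks as drawn. What is gone is one bond each from two triple bonds: C4-N7 is triple on the left and double in the ring on the right, and C3-C2 is triple on the left and double in the ring on the right.

The changed group: the ethoxy member has an ethoxy group on C3, attached through its oxygen; the trifluoromethyl member has a trifluoromethyl group on C3, attached through its carbon. On the left the group sits on the alkyne carbon C3. On the right it sits on the ring carbon C3, between C4 and C2. On both sides, then, it stands directly on an atom whose bonds change.

At neither level is a structure relaxed again: reactants and products stand as optimised at B3LYP-D3(BJ)/def2-SVP; right-hand side less left-hand side, taken between the separate, relaxed molecules of the two sides: that is either member's reaction energy; reaction energies are ranked with their signs, the more negative being the lower, and not ranked at 1.0 kcal/mol or less apart; only the level changes; the reaction energies stay electronic and in the gas phase.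

At M06-2X/def2-TZVP, -82.6 kcal/mol is computed as the reaction energy of the ethoxy member, -84.2 kcal/mol as that of the trifluoromethyl member; the trifluoromethyl member's reaction energy is the lower of the two, by 1.6 kcal/mol.

At ωB97M-V/def2-TZVP the ethoxy member shows a reaction energy of -87.9 kcal/mol, the trifluoromethyl member one of -88.8 kcal/mol, 0.9 kcal/mol from each other: no lower member is named.

On paper, the trifluoromethyl member's reaction forwards and the ethoxy member's backwards add up to an exchange, whose energy is the trifluoromethyl member's reaction energy less the ethoxy member's.

Between M06-2X/def2-TZVP and ωB97M-V/def2-TZVP the shifts in reaction energy are -5.3 kcal/mol for the ethoxy member, -4.6 kcal/mol for the trifluoromethyl member; the difference reads -1.6 kcal/mol at M06-2X/def2-TZVP and -0.9 kcal/mol at ωB97M-V/def2-TZVP and so changes by 0.7 kcal/mol.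

Within the class (245 counted pairs from 172 reactions), signs aside, the median is 4.9 kcal/mol for a reaction energy's shift and 0.2 kcal/mol for a difference's change, and 0.6 kcal/mol bounds the change in eight pairs out of ten; a lower member can be named at M06-2X/def2-TZVP in 154 pairs: at ωB97M-V/def2-TZVP the same member is lower in 141, the other in none, and the call is too close in 13; this pair was itself counted for the class.

Given a further pair from this class, the difference at ωB97M-V/def2-TZVP can be put equal to the one at M06-2X/def2-TZVP, a rule that is off by 0.6 kcal/mol or less eight times out of ten; the lower member stays the lower in 141 of 154 pairs that can be ranked; single reaction energies are shifted at least twice as much, 4.9 kcal/mol against 0.2 kcal/mol in the median; the counts compare one setting with the other and give no verdict on either level.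

The rule, applied to this pair, misses by 0.7 kcal/mol, outside the 0.6 kcal/mol allowed; at M06-2X/def2-TZVP the lower reaction energy belongs to the trifluoromethyl member; at ωB97M-V/def2-TZVP the call is too close.

How often such an estimate holds was counted on some computed cases of the class; for further cases it may hold less often.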